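`N#C[C:1]#[N+:5][O-:4].CC[CH:6]=[S:7]`

The ring in which the bonds change has five atoms: C1, N5, O4, C6 and S7. Take nothing on trust and read the drawing itself: `N#C[C:1]#[N+:5][O-:4].CC[CH:6]=[S:7]>>CC[C@H:6]1[O:4][N:5]=[C:1](C#N)[S:7]1`.

As drawn, from left to right, this step is a 1,3-dipolar cycloaddition of a nitrile oxide to a thiocarbonyl group.

On the left stands `N#C[C:1]#[N+:5][O-:4]`: a chain with a cyano group on C1, where C1 is joined to N5 by a triple bond and N5 is joined to O4. N5 carries the positive formal charge and O4 the negative one. Its partner is `CC[CH:6]=[S:7]`, where C6 bears an ethyl group and one hydrogen and is joined to S7 by a double bond. On the right, `CC[C@H:6]1[O:4][N:5]=[C:1](C#N)[S:7]1` holds all five atoms in one ring, read around as C1, N5, O4, C6, S7 and back to C1. The cyano group is still on C1, the ethyl group still on C6. Two bonds form: C1-S7 and O4-C6. S7-C6 drops to a single bond. C1-N5 is drawn triple on the left and double on the right. The formal charges of the left side are gone from the drawing on the right.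

The drawing leaves open the height of the barrier and the place of the transition state; those a sceptic takes from the calculation alone. Unless something else is named, barriers are counted from the complex of the two partners and given in electronic energy, in the gas phase, at B3LYP-D3(BJ)/def2-SVP. By bond order is meant the Wiberg bond order in the IAO basis.

How far apart do C1 and S7 stand, and O4 and C6? Once 1% of the stretch of the path in which the bonds change lies behind, the electronic energy at B3LYP-D3(BJ)/def2-SVP in the gas phase has come to 4.6 kcal/mol above the complex of the two partners; C1-S7 measures 2.80 Å (bond order 0.06), O4-C6 measures 2.69 Å (0.05).

How high is the barrier, and what does a second method make of it? The climb comes out as a barrier of 7.9 kcal/mol in electronic energy above the complex of the two partners at B3LYP-D3(BJ)/def2-SVP in the gas phase. Beside it stands a barrier of 9.0 kcal/mol in electronic energy above the complex of the two partners at ωB97M-V/def2-TZVP//B3LYP-D3(BJ)/def2-SVP in the gas phase.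

Where does the transition state lie? The transition state lies at 29% of the stretch of the path in which the bonds change. And what do the bond orders of the two forming bonds say of that place? Early or late is judged here by the bond orders: on average the two forming bonds have come 22% of their way at the transition state (early under 40%, late over 60%), which makes it early; the place on the way, in per cent of the stretch, is a second measure. The path runs in one stage.

What do C1-S7 and O4-C6 measure towards the close of the stretch? Once 98% of the stretch of the path in which the bonds change lies behind, the electronic energy at B3LYP-D3(BJ)/def2-SVP in the gas phase has come to 30.4 kcal/mol below the complex of the two partners; C1-S7 measures 1.85 Å (bond order 0.97), O4-C6 measures 1.55 Å (0.85).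

And the path goes on beyond the point at 98% of that stretch: the energy there is still 3.8 kcal/mol above the minimum at the product end of the path. The calculation gives a reaction energy that comes to -34.2 kcal/mol in electronic energy between the minima at the two ends of the path at B3LYP-D3(BJ)/def2-SVP in the gas phase. B3LYP-D3(BJ)/def2-SVP puts this step's reaction energy too high: on the same geometries ωB97M-V/def2-TZVP gives -46.6 kcal/mol.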